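`CC(=O)Oc1ccccc1-[c:1]1[n:3][n:2][n:6](C)[n:4]1`

Let us start with what has to go: C1-N3 and N6-N2 are the two bonds that break in this reaction, and no bond forms as drawn: `CC(=O)Oc1ccccc1-[c:1]1[n:3][n:2][n:6](C)[n:4]1>>CC(=O)Oc1ccccc1[C:1]#[N+:4][N-:6]C.[N:3]#[N:2]`. Take the left side slowly. You have a five-membered ring of one carbon and four nitrogens, and you can walk round it with your finger. Start at C1, step to N3, then to N2, then to N6, then to N4, and you are back at C1. The methyl group stands on N6. C1 carries a benzene ring, and the ring position next to that link holds the ester group.

Now the right side. One molecule goes in and two come out, with nothing added from outside. N2 and N3 leave as `[N:3]#[N:2]`, and N2-N3 is drawn there as a triple bond. What remains is `C[N-:6][N+:4]#[C:1]c1ccccc1OC(C)=O`, with an open chain running from C1 through N4 to N6. C1-N4 is drawn as a triple bond on this side, N4 bears the positive formal charge, N6 bears the negative one, and the methyl group is still on N6. Count the nitrogens and you can check the balance: four in the ring on the left, two in the dinitrogen and two in the chain on the right. The benzene ring and the ester group are drawn alike on both sides. Each of the two breaking bonds ties one of N2 and N3 to the rest of the ring.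

As drawn, from left to right, this step is a loss of dinitrogen from a 2,5-disubstituted tetrazole to a nitrile imine.

Now we follow the atoms along the path, and two conventions come with that. Energies are given in electronic energy at B3LYP-D3(BJ)/def2-SVP in the gas phase, unless something else is named, and a barrier is counted from the minimum at the reactant end of the path. The bond orders are of Wiberg's kind, in the IAO basis. The path has a single stage.

Keep your eye on C1-N3 and N6-N2. How long are they on the climb, and how high does the energy stand there? At 49% of the stretch of the path in which the bonds change the electronic energy at B3LYP-D3(BJ)/def2-SVP in the gas phase is 43.0 kcal/mol above the minimum at the reactant end of the path, with C1-N3 at 1.75 Å (bond order 0.62), N6-N2 at 2.09 Å (0.40).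

How high is the barrier, then? You get a barrier of 43.6 kcal/mol in electronic energy above the minimum at the reactant end of the path at B3LYP-D3(BJ)/def2-SVP in the gas phase. Right beside it stands a barrier of 51.0 kcal/mol in electronic energy above the minimum at the reactant end of the path at ωB97M-V/def2-TZVP//B3LYP-D3(BJ)/def2-SVP in the gas phase.

And where does the transition state lie? The transition state comes at 54% of the stretch of the path in which the bonds change, and judged by how far the bond changes have come, the transition state is late.

Now stay with C1-N3 and N6-N2 on the other side of the summit. How long are they there, and where does the energy stand? At 97% of the stretch of the path in which the bonds change the electronic energy at B3LYP-D3(BJ)/def2-SVP in the gas phase is 31.4 kcal/mol above the minimum at the reactant end of the path, with C1-N3 at 2.40 Å (bond order 0.08), N6-N2 at 2.55 Å (0.08). The point at 97% of that stretch is not the path's end: its energy stands 9.8 kcal/mol above the minimum at the product end of the path. The step as a whole has a 21.6 kcal/mol reaction energy in electronic energy between the minima at the two ends of the path at B3LYP-D3(BJ)/def2-SVP in the gas phase.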